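What did the forecaster have in front of it? It had structures and the bonds marked to change. Energies, distances and charges lay out of its sight. The reaction as drawn is `O=[S@@:7]1[O:2][CH2:4][CH:9]=[CH:5][C@@H:8]1c1ccc(C(F)(F)F)cc1>>O=[S:7]=[O:2].FC(F)(F)c1ccc(/[CH:8]=[CH:5]\[CH:9]=[CH2:4])cc1`. The step drawn here, read from left to right, is a retro-hetero-Diels-Alder loss of sulfur dioxide from a sultine to a diene.

Start with what the drawing itself allows anyone to say. The reactant `O=[S@@:7]1[O:2][CH2:4][CH:9]=[CH:5][C@@H:8]1c1ccc(C(F)(F)F)cc1` holds a ring of six atoms: S7, O2, C4, C9, C5 and C8. S7 carries one further oxygen outside the ring, C9 and C5 share the ring's double bond, and C8 bears the aryl ring with its trifluoromethyl group. C8-S7 and C4-O2 are the two bonds that break. The products are `O=[S:7]=[O:2]` and `[CH2:4]=[CH:9]/[CH:5]=[CH:8]\c1ccc(C(F)(F)F)cc1`. In the drawing, C8-C5 rises to a double bond, C9-C4 rises to a double bond, O2-S7 rises to a double bond, and C5-C9 drops to a single bond.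

What could be reasoned from that alone? The forecaster reasoned that the carbon-oxygen bond was strong and polar, and it reasoned that the carbon-sulfur bond was longer and weaker. It also expected the aryl ring on C8 to stabilise any positive or radical character there. The carbon-sulfur bond should therefore be broken further than the carbon-oxygen bond at the transition state. The forecaster argued that the entropy gained by making two fragments would lower the barrier. The forecaster pictured both bonds as substantially stretched at the transition state. It also pictured the diene as not yet planar and the sulfur-oxygen unit as not yet linear, mistaking sulfur dioxide, which is bent, for a linear molecule. It concluded that the transition state would be central rather than late.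

Each of those claims needs its own test, and the test needs a structure to stand on. Is there a genuine saddle point? The optimised structure has a single imaginary frequency of 423i cm-1. Its reacting atoms form a ring of six atoms, exo in shape. What does that mode move? C4-O2 makes up 89% of the stretching of the two breaking bonds in the imaginary mode, and C8-S7 makes up 11% of the stretching of the two breaking bonds in the imaginary mode.

Motion is one matter and position another, so the distances come next. On the sulfur side the calculation has a C8-S7 distance of 1.90 Å at the reactant end of the path and a C8-S7 distance of 2.57 Å at the transition state. The forecast of 2.55 Å for C8-S7 is 0.02 Å shorter than the calculated value and counts as a hit.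

The oxygen side needs the same two numbers. Here stand a C4-O2 distance of 1.43 Å at the reactant end of the path and a C4-O2 distance of 1.89 Å at the transition state. The forecast of 2.10 Å for C4-O2 is 0.21 Å longer than the calculated value.

A distance alone leaves the bonding open, and a sceptic wants a second measure. The bond orders are of Wiberg's kind, in the IAO basis and the charges are IAO charges, at B3LYP-D3(BJ)/def2-SVP. The two breaking bonds show C8-S7 with a bond order of 0.28 at the transition state and C4-O2 with a bond order of 0.46. Within the carbon chain stand C8-C5 with a bond order of 1.38, C9-C4 with a bond order of 1.35 and C5-C9 with a bond order of 1.47. The departing unit has O2-S7 with a bond order of 1.11.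

Has charge shifted along the way? Each atom needs comparing with itself at both points. The calculation assigns a charge of -0.25 e on C8 at the reactant end of the path and a charge of -0.19 e on C8 at the transition state. The sulfur atom carries a charge of 1.23 e on S7 at the reactant end of the path and a charge of 1.18 e on S7 at the transition state. At the other breaking bond, the carbon has a charge of -0.06 e on C4 at the reactant end of the path and a charge of -0.11 e on C4 at the transition state. Its oxygen partner has a charge of -0.56 e on O2 at the reactant end of the path and a charge of -0.64 e on O2 at the transition state.

Where, then, does this structure stand on the path? Bond orders at a single point say little until they are set against the full change at each bond. C8-S7 stands at 66% of its change in bond order, and C4-O2 stands at 52% of its change in bond order. On average the two breaking bonds stand at 59% of their change in bond order. The blind forecast that the transition state would be central holds: this is a central transition state.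

That leaves the energy, and a number here means nothing until its terms are fixed. Unless something else is named, an energy here is a free energy (harmonic, 1 atm) at PBE0-D3(BJ)/def2-TZVP on geometries from B3LYP-D3(BJ)/def2-SVP in the gas phase, and a barrier is counted from the reactant at its lowest located minimum. The two ends of the step come first, and for them the calculation reports a -5.4 kcal/mol reaction energy in free energy (harmonic, 1 atm) between the separate, relaxed molecules of the two sides at PBE0-D3(BJ)/def2-TZVP//B3LYP-D3(BJ)/def2-SVP in the gas phase. How high is the pass between them? The climb comes out as a 25.1 kcal/mol barrier in free energy (harmonic, 1 atm) above the reactant at its lowest located minimum at PBE0-D3(BJ)/def2-TZVP//B3LYP-D3(BJ)/def2-SVP in the gas phase. The blind forecast of 28.0 kcal/mol for the barrier in free energy (harmonic, 1 atm) above the reactant at its lowest located minimum at PBE0-D3(BJ)/def2-TZVP//B3LYP-D3(BJ)/def2-SVP in the gas phase lies 2.9 kcal/mol over the calculated value.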